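A: Here is the step: `CN(C)C(=O)[C@@H:1]1[CH2:8][CH2:9][C:7]1=O>>CN(C)C(=O)[CH:1]=[CH2:8].O=[C:7]=[CH2:9]`.

A: Two bonds have to break, C9-C8 and C1-C7. Two others have to change: C9-C7 rises to a double bond and C8-C1 rises to a double bond. No bond forms between atoms that start apart.

B: Where do those four bonds sit?

A: All of them lie in one ring. The reactant `CN(C)C(=O)[C@@H:1]1[CH2:8][CH2:9][C:7]1=O` is a four-membered ring, and walking round it gives C1, C8, C9, C7 and back to C1. Every ring bond is on the list of changes, and round the ring a bond that breaks alternates with a bond that rises to a double bond.

B: What hangs on the ring?

A: C1 carries one hydrogen and the dimethylamide group, attached through the amide carbonyl carbon. C7 is the ketone carbon and bears the oxygen outside the ring. C8 and C9 are the two methylene carbons.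

B: Where does each ring atom end up?

A: Two ring atoms go to each fragment. C1 and C8 make up the alkene of `[CH2:8]=[CH:1]C(=O)N(C)C`, with the dimethylamide group still on C1 and C8 as the methylene end. C7 and C9 make up the ketene `[CH2:9]=[C:7]=O`, where C7 keeps its oxygen and C9 is the methylene end.

B: And the stereocentre?

A: C1 starts with four different neighbours: the hydrogen, C7, C8 and the amide carbon. It ends with three, so the product has no stereocentre there.

B: What does the whole cleavage cost, then?

A: No structure was relaxed in a solvent: each number there rests on single points at the gas-phase geometries and is set against the gas phase; energies are electronic, at B3LYP-D3(BJ)/def2-SVP, the barrier counted from the minimum at the reactant end of the path; 0.5 kcal/mol or less counts as about the same.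

A: The calculation finds a barrier of 50.3 kcal/mol in the gas phase for this ring cleavage.

B: With the conductor-like model, acetonitrile lowers the barrier by 1.1 kcal/mol; toluene lowers it by 0.6 kcal/mol.

A: With SMD, acetonitrile raises the barrier by 0.2 kcal/mol; toluene raises it by 0.9 kcal/mol: the first counts as about the same as in the gas phase.

B: Between the conductor-like model and SMD the barrier differs most for toluene: by 1.5 kcal/mol, SMD's being the higher.

A: Charges are IAO charges.

B: The labelled atoms are the ring carbons as drawn, with C1 bearing the dimethylamide group, C7 the ketone carbon, and C8 and C9 the methylene carbons; C9-C8 and C1-C7 break, and C9-C7 and C8-C1 rise to double bonds.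

A: Signs aside, the labelled atoms bear about as much charge at the transition state as at the reactant end of the path.

A: Take 100 steps computed alike whose labelled atoms bear about as much charge, signs aside, at the transition state: acetonitrile in the conductor-like model lowers the barrier in 51 of them, leaves it about the same in 33 and raises it in 16; this step is among the 51 with the lower barrier; in SMD acetonitrile leaves this step's barrier about the same.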